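The bonds that form and break belong to the step drawn here, between an iridium complex and a ketone: `CC1(C)Cc2o/c(=N\c3ccc(F)cc3)sc2[C:2](=[O:5])C1.[IrH+:3]1<-2<-3<-4<-5(<-[NH:4](CC[O:1]1)C)<-[cH]1[cH]2[cH]3[cH]5[cH-]14>>CC1(C)Cc2o/c(=N\c3ccc(F)cc3)sc2[C@@H:2]([OH:5])C1.[Ir+:3]1<-2<-3<-4<-5([N:4](C)CC[O:1]1)<-[cH]1[cH]5[cH-]2[cH]4[cH]31`. By the drawing, C2-H3 and O5-H4 form while Ir3-H3 and N4-H4 break. The step is a transfer of two hydrogens, one from iridium and one from nitrogen, to a carbonyl group. The ligands on Ir3 at the start include cyclopentadienyl and an amino alkoxide. Behind the energies and coordinates stands a neural network potential, OrbMol v2. On the metal, Ir3 carries H3 directly, and N4 carries H4 with a methyl group, while an ethylene bridge joins N4 to O1 and closes a chelate ring. The charges drawn on the metal and on its ring cancel, and the complex is neutral. The two molecules make up a single complex at the start and at the end. This is a single step of the cycle, from a complex taken as formed. In the ketone, C2 bears O5 and is bonded to a fused ring that holds sulfur and oxygen, and that ring carries a fluorophenyl imine.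

The forecaster had the drawing, the kind of step, the method and a note on the starting form, and no number. The forecaster read H3 on the metal and H4 on the amine nitrogen as the familiar bifunctional, outer-sphere pattern, and it looked for a concerted, asynchronous step with the hydride leading and the proton following late. It judged the ketone a poor acceptor, as the electron-rich heteroaromatic ring pushed density into the carbonyl much like a vinylogous ester, a conjugation that the product would lose. Against this it counted O5 as a good hydrogen-bond acceptor for H4, and it allowed some soft attraction between the aromatic ring and the ring ligand. The product, an unsaturated amido, seemed supported by nitrogen and alkoxide donation into the metal and perhaps by the alcohol bonding back through its hydrogen, and the forecaster therefore took the step as modestly uphill. The forecaster reasoned that an uphill step implied a somewhat late saddle point.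

The computed profile runs as follows. OrbMol v2 aims to copy ωB97M-V/def2-TZVPD; a small network taught at that level on similar steps corrected the electronic energies. In the arrangement computed, the aromatic ring on C2 faces the ring ligand of Ir3. Counting starts at the starting form, with gas-phase electronic energy. The step climbs to a saddle point 26.0 kcal/mol above the start. The barrier counts from one arrangement and conformer of the partners, and a lower one may exist. The guess for the barrier, 10.0 kcal/mol, turned out 16.0 kcal/mol too low. Counted from the start, the final form is 10.4 kcal/mol higher, and the profile holds a return barrier of 15.6 kcal/mol. The forecast of 5.0 kcal/mol for end minus start was 5.4 kcal/mol too low. Electronic energies contain no zero-point energy, while a hydrogen moves in this step.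

At the saddle point the hydride lies nearer to carbon than to the metal but still bridges both, and the proton is on the move. Taking H3 first, at the top of the barrier C2-H3 is 1.21 Å, in the final form 1.10 Å, and the forecast of 1.50 Å for C2-H3 at the saddle ended up 0.29 Å too long. Ir3-H3 passes from 1.59 Å in the starting form to 1.97 Å at the top of the barrier, and on Ir3-H3 in the transition state the forecaster gave 1.73 Å, which is 0.24 Å too short. Turning to H4, in the starting form N4-H4 is 1.02 Å, at the top of the barrier 1.12 Å. The saddle-point length of O5-H4 is left out, as the method fixes it less well, and in the final form O5-H4 reads 0.97 Å. The angle Ir3-H3-C2 measures 155° at the top of the barrier, and the angle N4-H4-O5 measures 169° at the top of the barrier. O5-C2 goes from 1.22 Å through 1.33 Å at the top of the barrier to 1.42 Å. Around the metal, Ir3-N4 is 2.15 Å in the starting form, 2.09 Å at the top of the barrier and 1.94 Å in the final form, and Ir3-O1 is 2.04 Å in the starting form, 1.98 Å at the top of the barrier and 1.96 Å in the final form.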